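Question: for `C/[N:7]=[N+:1](\C)[N-:3]C(=O)C(F)(F)F.C=CC[CH:5]=[CH2:8]>>C=CC[C@@H:5]1[N:7](C)[N:1](C)[N:3](C(=O)C(F)(F)F)[CH2:8]1`, which bonds have to be made and broken, what does each reacting atom carry, and how high is the barrier of the step?

The step drawn here, read from left to right, is a 1,3-dipolar cycloaddition of an azimine to an alkene.

Two bonds have to be made, N7-C5 and N3-C8. No bond breaks. Two double bonds are spent: N7-N1 drops to a single bond, and C5-C8 drops to a single bond.

The first molecule, `C/[N:7]=[N+:1](\C)[N-:3]C(=O)C(F)(F)F`, is an open chain of three nitrogen atoms. N7, at one end, bears a methyl group and is double-bonded to N1. The central atom N1 bears the second methyl group and carries the formal positive charge. N3, at the other end, carries the formal negative charge and bears the trifluoroacetyl group through its carbonyl carbon.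

The second molecule, `C=CC[CH:5]=[CH2:8]`, is a diene of five carbons, with two terminal double bonds joined through one methylene group. One of these double bonds reacts. C8 is its methylene end, with two hydrogens and no substituent. C5 is its inner carbon, with one hydrogen and an allyl group, and that allyl group keeps its double bond on both sides of the arrow.

The two ends of the nitrogen chain meet the two carbons: N7, the methyl-bearing end, joins C5, the substituted carbon, and N3, the acylated end, joins C8, the unsubstituted carbon.

The product `C=CC[C@H:5]1[CH2:8][N:3](C(=O)C(F)(F)F)[N:1](C)[N:7]1C` holds a new five-membered ring of three nitrogens and two carbons, and its formal charges are gone. C5 is now a stereocentre in the ring, bearing its hydrogen and the allyl group.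

Counted from the separated molecules: electronic energies, gas phase, geometries from B3LYP-D3(BJ)/def2-SVP throughout. The path computed for this step runs through the endo saddle point. This step's barrier is 5.3 kcal/mol at B3LYP-D3(BJ)/def2-SVP and 14.8 kcal/mol at ωB97M-V/def2-TZVP: it moves by +9.5 kcal/mol. The class's own record, 162 steps computed alike: a median move of +7.6 kcal/mol, eight of ten from +5.4 kcal/mol to +9.4 kcal/mol: this step lies over the upper end of that span. Add the class's median to a barrier at B3LYP-D3(BJ)/def2-SVP: in eight of ten or more of these steps the sum lay within 2.2 kcal/mol of the barrier at ωB97M-V/def2-TZVP; on a next step of the class allow for as much. On this step itself 5.3 kcal/mol with the median added gives 12.9 kcal/mol, 1.9 kcal/mol from the 14.8 kcal/mol at ωB97M-V/def2-TZVP: within that allowance; that allowance is the span's longer side: a step can lie beyond the nearer end of the span and within the allowance; with nothing added the two barriers lie 9.5 kcal/mol apart; this step is one of the 162 steps counted.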